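`Clc1cccc([N:5]=[N+:1]=[N-:9])c1.O=C(C(F)(F)F)[CH:8]=[CH2:4]`

Two new bonds have to be made here, N5-C8 and N9-C4, and you can read them straight off the reaction: `Clc1cccc([N:5]=[N+:1]=[N-:9])c1.O=C(C(F)(F)F)[CH:8]=[CH2:4]>>O=C(C(F)(F)F)[C@@H:8]1[N:5](c2cccc(Cl)c2)[N:1]=[N:9][CH2:4]1`. What do you see on each side? On the left stands the azide chain N5, N1, N9, with the chlorophenyl ring on N5. The other molecule is the alkene C8-C4, with the trifluoroacetyl group on C8. On the right, C8-C4 drops to a single bond, and N5-N1 drops to a single bond. The product carries a ring of five atoms: N5, N1, N9, C4 and C8.

The step drawn here, read from left to right, is a 1,3-dipolar cycloaddition of an azide to an alkene.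

How high is the saddle point on the way there? And what exactly do you mean when you say "the barrier"? You will meet several numbers for this one saddle point, each of them correct. Which kind of energy do you quote, and does the choice move the number? We begin from a fixed convention: the setting, unless another is named: electronic energy, ωB97M-V/def2-TZVP//B3LYP-D3(BJ)/def2-SVP, the gas phase, with a barrier measured from the separated molecules. For the bare electronic energy, the calculation finds a barrier of 16.7 kcal/mol above the separated molecules, in electronic energy at ωB97M-V/def2-TZVP//B3LYP-D3(BJ)/def2-SVP in the gas phase.

Now walk through the kinds of energy, one at a time. What happens with zero-point energy? Next comes a barrier of 17.8 kcal/mol above the separated molecules, in electronic energy with zero-point energy at ωB97M-V/def2-TZVP//B3LYP-D3(BJ)/def2-SVP in the gas phase.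

And enthalpy? The enthalpy of activation is the difference in enthalpy between the transition state and the separated reactants, with the zero-point and thermal energy of each included. This step has a barrier of 17.2 kcal/mol above the separated molecules, in enthalpy at ωB97M-V/def2-TZVP//B3LYP-D3(BJ)/def2-SVP in the gas phase. At B3LYP-D3(BJ)/def2-SVP in the gas phase, enthalpy in place of electronic energy moves the barrier, counted from the separated molecules, by 0.5 kcal/mol: the two values count as about the same.

What happens once free energy enters? The step now carries a barrier of 31.7 kcal/mol above the separated molecules, in free energy (harmonic, 1 atm) at ωB97M-V/def2-TZVP//B3LYP-D3(BJ)/def2-SVP in the gas phase. At B3LYP-D3(BJ)/def2-SVP in the gas phase, free energy (harmonic, 1 atm) in place of electronic energy raises the barrier, counted from the separated molecules, by 15.0 kcal/mol.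

Does the treatment of the low modes matter? Handled the other way, they give a barrier of 32.7 kcal/mol above the separated molecules, in free energy (low modes after Grimme, 1 atm) at ωB97M-V/def2-TZVP//B3LYP-D3(BJ)/def2-SVP in the gas phase.

One switch remains, the standard state, and you apply it to both treatments. The first treatment now stands at a barrier of 29.8 kcal/mol above the separated molecules, in free energy (harmonic, 1 M) at ωB97M-V/def2-TZVP//B3LYP-D3(BJ)/def2-SVP in the gas phase. The second stands at a barrier of 30.8 kcal/mol above the separated molecules, in free energy (low modes after Grimme, 1 M) at ωB97M-V/def2-TZVP//B3LYP-D3(BJ)/def2-SVP in the gas phase.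

Where does the step lead, once you are past the saddle point? The step shows a reaction energy of -15.5 kcal/mol between the minima at the two ends of the path, in electronic energy at B3LYP-D3(BJ)/def2-SVP in the gas phase. The calculation reports a reaction energy of -20.1 kcal/mol between the minima at the two ends of the path, in electronic energy at ωB97M-V/def2-TZVP//B3LYP-D3(BJ)/def2-SVP in the gas phase.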